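How far along its path does the saddle point of this step lie, and does the step go with others of its class?

Let us begin with what the drawing alone tells us and take the groups atom by atom: `C[N-:3][N+:7]#[C:6]C(F)(F)F.CC[C:5]#[CH:4]>>CC[c:5]1[c:6](C(F)(F)F)[n:7][n:3](C)[cH:4]1`. In the left-hand molecule, the reacting atoms form a chain that runs N3, N7, C6. N3 carries a methyl group and the formal negative charge. N7 stands in the middle of the chain, carries the formal positive charge and bears no group of its own. C6 is joined to N7 by a triple bond and carries the trifluoromethyl group. In the other molecule, C5 and C4 are the two ends of a carbon-carbon triple bond. C5 carries an ethyl group and C4 carries a single hydrogen, so this alkyne is a terminal one.

The step drawn here, read from left to right, is a 1,3-dipolar cycloaddition of a nitrile imine to an alkyne.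

Now look at both sides of the arrow and pair up the atoms. On the right, C6 is bonded to C5 and N3 is bonded to C4, and these are the two new bonds: C6-C5 forms and N3-C4 forms. Read that against the groups. The carbon with the trifluoromethyl group becomes joined to the carbon with the ethyl group, and the nitrogen with the methyl group becomes joined to the carbon with the hydrogen. C6-N7 and C5-C4, each a triple bond as drawn on the left, end up as bonds of the new ring. N7-N3 stands on both sides of the arrow. Every link of the two starting molecules remains in the product.

The product is a ring of five atoms, C5, C6, N7, N3 and C4, with its two nitrogens as neighbours. The ethyl group stays on C5, the trifluoromethyl group on C6, the methyl group on N3 and the hydrogen on C4.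

At the saddle point the reacting atoms form a ring of five atoms. What remains to ask is how much of each new bond exists at that structure, and the path followed from the saddle point down to both ends tells us.

A bond's progress is the share made of its change in Wiberg bond order from end to end of the path; the energies, electronic, in the gas phase, at B3LYP-D3(BJ)/def2-SVP, count from the complex of the two partners. 9.9 kcal/mol up to the saddle point, -110.0 kcal/mol from end to end of the path. The saddle point in numbers: C6-C5 2.34 Å (bond order 0.22) and N3-C4 2.46 Å (bond order 0.18). On the mean the two forming bonds have come 16% of their way at the saddle point; the 149 steps of its class computed alike show a median of 15%, eight of ten between 13% and 17%: this step lies at the upper edge of that span, within a point of its end. Cut in two at their median reaction energy, -107.9 kcal/mol, these steps part so: the more downhill half has its saddle points at a median of 14%, the other half at 16%: 2 points apart, the more downhill half the less far along, but step by step the tie is weak (a correlation of +0.44 between reaction energy and progress; under +0.50): in this class the two halves do not part clearly; this step is of the more downhill half. Its class beside two others computed alike, in the order of their median reaction energies; each gives that median and the median of how far the bonds have come at the saddle points: this step's own class, 149 steps: -107.9 kcal/mol, 15%; 66 steps of the kind a transfer of two hydrogens from formic acid to a carbonyl group, drawn as one step: -17.7 kcal/mol, 42%; 632 steps of the kind an electrocyclic ring opening of a cyclobutenone to a vinylketene: -1.5 kcal/mol, 59%. On a next step of this step's class allow for 2 points to either side of the class's median: eight of ten or more of its steps lie within that.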